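Exam question: how far along its path does the saddle point of this step lie, and where does that stand among the steps of its class?

The groups on and next to the reacting atoms can be read off the reaction as drawn, `C/[N:5]=[C:7](\c1ccc(-c2cccc(F)c2)cc1)[N:6]=[N+:2]=[N-:8]>>C[n:5]1[c:7](-c2ccc(-c3cccc(F)c3)cc2)[n:6][n:2][n:8]1`. As drawn, from left to right, this step is an azide-tetrazole ring closure.

N5 carries a methyl group and is joined to C7 by a double bond. C7 carries a benzene ring and the azide group, and the azide nitrogen N6 is bonded directly to C7. That benzene ring bears, para to C7, a second benzene ring. This outer ring has a fluorine atom meta to the link between the two rings, and no reacting atom carries the fluorine. The azide group runs N6, N2, N8. N2 has the formal positive charge and N8 the formal negative charge. N8 is the terminal atom, bonded to N2 alone, and neither N2 nor N8 carries a substituent. The reactant thus holds an open chain of five reacting atoms, N5, C7, N6, N2 and N8, with N5 at one end and N8 at the other.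

Reactant and product contain the same atoms, so one molecule turns into one isomer, with nothing lost or gained. The product is a tetrazole, a ring of five atoms, four of them nitrogen and one carbon, and it is drawn with no formal charges. Going round that ring one passes N5, C7, N6, N2, N8 and comes back to N5. The one new bond is N5-N8, and it closes the ring. Every atom keeps the neighbours it had in the reactant, and N5 and N8 each acquire the other as a new neighbour. C7-N6 gains double-bond character, and N5-C7 and N6-N2 each drop to a single bond. N2-N8 remains a bond between the same two atoms and now lies in the ring. The methyl group on N5 and the aryl group on C7 stay on those atoms in the product, where N5 and C7 are neighbours in the ring.

How far a bond has come means the share that it has made of its change in Wiberg bond order between the path's two ends; energies are electronic, at B3LYP-D3(BJ)/def2-SVP, in the gas phase, counted from the minimum at the reactant end of the path. 13.0 kcal/mol up to the saddle point, -18.1 kcal/mol from end to end of the path. The saddle point has N5-N8 at 2.20 Å (bond order 0.32). There the forming bond has come 23% of its way; in its class, 382 steps computed alike, the median is 36% and eight of ten lie between 23% and 39%: this step lies at the lower edge of that span, within a point of its end. Of these steps the half with a reaction energy of +0.9 kcal/mol or under has its saddle points at a median of 25%, the other half at 38%: in this class the bonds have come less far at the saddle points of the steps with the lower reaction energies; this step is of the half with the lower reaction energies. Beside two other classes computed alike, from the most downhill on, each with its median reaction energy and the median of how far the bonds have come at its saddle points: 45 steps of the kind an addition of a singlet carbene to an alkyne (a cyclopropene forms): -66.8 kcal/mol, 26%; 32 steps of the kind a cycloreversion of a primary ozonide to a carbonyl oxide and a carbonyl compound: -10.1 kcal/mol, 54%; this step's own class, 382 steps: +0.9 kcal/mol, 36%. In this step's class the bonds have come within 13 points of the class's median in eight of ten or more of the steps: so much to allow for on a next step of the class; less far the lower that next step's reaction energy. At the more reliable ωB97M-V/def2-TZVP the median reaction energy for this step's class would be about -5 kcal/mol in place of +0.9 kcal/mol, so over half of the steps counted for it are downhill, not uphill.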